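Question: follow the loss of dihydrogen from `COC[CH2:5][CH:9]=O` along its computed path, and say where the transition state lies, in what order the bonds change and how high the barrier is.

Three bonds have to be made or broken. C5-H5 breaks, C9-H9 breaks, and H5-H9 forms. The labelled reactant is `COC[CH2:5][CH:9]=O`. C9 is the carbonyl carbon of the aldehyde and carries H9. C5 is the methylene carbon next to it and carries H5. The methoxymethyl group hangs on C5 and keeps all its bonds. As the two hydrogen atoms leave, C5-C9 rises to a double bond, which gives the ketene `COCC=C=O` beside `[H][H]`. The whole change is `COC[CH2:5][CH:9]=O>>COC[CH:5]=[C:9]=O.[H][H]`. The four reacting atoms are C5, H5, H9 and C9, and at the transition state they form a ring of four atoms.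

The drawn structures leave several things open. Where on the path does the transition state come? Do the bonds from carbon to hydrogen give way in turn, and if so, which goes before the other? How does the new bond between the hydrogen atoms stand relative to C5-H5? How high is the barrier?

Two conventions come before any number. For the energies, barriers are counted from the minimum at the reactant end of the path; unless something else is named they are given in electronic energy, in the gas phase, at B3LYP-D3(BJ)/def2-SVP. For the electronic structure, the charges are IAO charges and the bond orders are of Wiberg's kind, in the IAO basis.

The walk starts at the reactant end, where the thing to look at is the gap between H5 and H9 and the state of the two bonds that hold them to carbon. In the calculation, at 1% of the stretch of the path in which the bonds change the electronic energy at B3LYP-D3(BJ)/def2-SVP in the gas phase is 25.7 kcal/mol above the minimum at the reactant end of the path, with H5-H9 at 1.98 Å (bond order 0.00), C5-H5 at 1.17 Å (0.79), C9-H9 at 1.12 Å (0.88).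

Next comes the position of the saddle point. On this path the transition state comes at 48% of the stretch of the path in which the bonds change. The geometry to inspect there is the four-membered ring itself, with each hydrogen atom placed between its carbon and the other hydrogen: at 48% of the stretch of the path in which the bonds change the electronic energy at B3LYP-D3(BJ)/def2-SVP in the gas phase is 81.3 kcal/mol above the minimum at the reactant end of the path, with H5-H9 at 1.09 Å (bond order 0.20), C5-H5 at 1.79 Å (0.20), C9-H9 at 1.24 Å (0.57).

The question of sequence is now due. For the pair of breaking bonds, along the path C9-H9 lags behind C5-H5. For the breaking bond at C5 and the new bond, along the path H5-H9 lags behind C5-H5. As to the overall shape, along the path the bonds change in one stage.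

The barrier is the energy of the saddle point. The optimised path has a barrier of 81.3 kcal/mol in electronic energy above the minimum at the reactant end of the path at B3LYP-D3(BJ)/def2-SVP in the gas phase. A single-point energy on the same geometries yields a barrier of 84.6 kcal/mol in electronic energy above the minimum at the reactant end of the path at ωB97M-V/def2-TZVP//B3LYP-D3(BJ)/def2-SVP in the gas phase.

What remains is the product end, where the points of interest are the length of the dihydrogen bond and the distance of each hydrogen atom from the carbon it has left. Near the close of the stretch, at 95% of the stretch of the path in which the bonds change the electronic energy at B3LYP-D3(BJ)/def2-SVP in the gas phase is 55.8 kcal/mol above the minimum at the reactant end of the path, with H5-H9 at 0.76 Å (bond order 0.88), C5-H5 at 2.39 Å (0.01), C9-H9 at 1.90 Å (0.07).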